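`Cl[C:5][CH2:7]c1ccc(Br)cc1`

What happens to the barrier of this hydrogen shift when the group on C7 changes, and what else changes along with it?

Let us start with the bonds that all five members share. H7-C5 forms, H7-C7 breaks, and C7-C5 rises to a double bond. Read this off one example, `Cl[C:5][CH2:7]c1ccc(Br)cc1>>Cl/[CH:5]=[CH:7]/c1ccc(Br)cc1`. C5 is drawn with two bonds, one to chlorine and one to C7, and it holds no hydrogen. C7 holds the varying group and two hydrogens, and one of these is H7. In the product, C5 holds chlorine and the former H7, C7 holds the group and the hydrogen that stayed, and a double bond joins the two carbons. The whole event concerns two neighbouring carbons and the hydrogen that passes between them.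

What differs from member to member? The group on C7, the carbon that H7 leaves, one bond away from C5. Three members attach that group through carbon: the 4-bromophenyl member `Cl[C:5][CH2:7]c1ccc(Br)cc1`, the methyl member `C[CH2:7][C:5]Cl` and the trifluoromethyl member `FC(F)(F)[CH2:7][C:5][Cl:1]`. Two attach it through another element: the fluoro member `F[CH2:7][C:5][Cl:1]` has fluorine bonded straight to C7, and the methoxy member `CO[CH2:7][C:5][Cl:1]` has oxygen there, with a methyl carbon beyond it. Among the carbon groups, the trifluoromethyl group bears three fluorines where the methyl group bears three hydrogens. The 4-bromophenyl group is a ring of six carbons with bromine on the carbon opposite the attachment. Fluorine stands in two members: on C7 itself in the fluoro member, and on the carbon attached to C7 in the trifluoromethyl member.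

That leaves two questions in front of us. How high is the barrier for each group, and which other quantity moves with it from member to member?

Take the barrier. Energies are given in electronic energy at ωB97M-V/def2-TZVP//B3LYP-D3(BJ)/def2-SVP in the gas phase, unless something else is named, and a barrier is counted from the reactant at its lowest located minimum. For the five groups on C7, in rising order of the barrier in electronic energy above the reactant at its lowest located minimum at ωB97M-V/def2-TZVP//B3LYP-D3(BJ)/def2-SVP in the gas phase: the methoxy member, 4.7 kcal/mol; the 4-bromophenyl member, 8.1 kcal/mol, and the methyl member, 8.6 kcal/mol, about the same; the fluoro member, 12.6 kcal/mol; the trifluoromethyl member, 16.0 kcal/mol. The spread of the series comes to a range of 11.3 kcal/mol between the lowest and the highest value of the barrier in electronic energy above the reactant at its lowest located minimum at ωB97M-V/def2-TZVP//B3LYP-D3(BJ)/def2-SVP in the gas phase in the series. Beside it stands a range of 10.5 kcal/mol between the lowest and the highest value of the barrier in electronic energy above the reactant at its lowest located minimum at B3LYP-D3(BJ)/def2-SVP in the gas phase in the series.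

Now let us look inside the transition states, one quantity at a time. Charges are IAO charges and bond orders are Wiberg bond orders in the IAO basis, at B3LYP-D3(BJ)/def2-SVP. Begin with the bond that breaks: how long is H7-C7 at the saddle point of each member? In rising order of the length of H7-C7 at the transition state: the methoxy member, 1.23 Å; the 4-bromophenyl member, 1.29 Å, and the fluoro member, 1.29 Å, and the methyl member, 1.30 Å, and the trifluoromethyl member, 1.31 Å, about the same. Then turn to the other side of the moving hydrogen: how long is H7-C5, and how does it stand beside H7-C7 within each member? H7-C5 at the transition state of the methoxy member, 1.48 Å, is longer than H7-C7, 1.23 Å. H7-C5 at the transition state of the fluoro member, 1.36 Å, is longer than H7-C7, 1.29 Å, and H7-C5 at the transition state of the 4-bromophenyl member, 1.35 Å, is longer than H7-C7, 1.29 Å. H7-C5 at the transition state of the methyl member, 1.32 Å, and H7-C7, 1.30 Å, are about the same, and H7-C5 at the transition state of the trifluoromethyl member, 1.33 Å, and H7-C7, 1.31 Å, are about the same.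

Where along the path does each saddle point stand? The transition state of the methoxy member is early, and H7-C7 and H7-C5 are about equally far along at the transition state of the methoxy member. Of the others, the transition state of the methyl member is central, and the transition state of the fluoro member is central. The transition state of the trifluoromethyl member is central, and the transition state of the 4-bromophenyl member is central.

Next comes charge, again atom by atom. What does the moving hydrogen bear at the saddle point? In rising order of the charge on H7 at the transition state: the methoxy member, 0.21 e; the fluoro member, 0.24 e, and the methyl member, 0.24 e, and the 4-bromophenyl member, 0.25 e, and the trifluoromethyl member, 0.25 e, about the same. And the carbon that receives it? In rising order of the charge on C5 at the transition state: the 4-bromophenyl member, -0.29 e, and the fluoro member, -0.28 e, and the methoxy member, -0.28 e, and the methyl member, -0.28 e, about the same; the trifluoromethyl member, -0.24 e. That leaves C7, the atom that holds the varying group. Among the groups attached through carbon, the calculation places -0.18 e on C7 at the transition state of the trifluoromethyl member, -0.12 e on C7 at the transition state of the 4-bromophenyl member and -0.10 e on C7 at the transition state of the methyl member. The two groups attached through another element show 0.03 e on C7 at the transition state of the methoxy member and 0.16 e on C7 at the transition state of the fluoro member. Does the charge on C7 at the transition state go along with the barrier?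

Among the five members, in six of the nine pairs that differ in both, the lower barrier in electronic energy above the reactant at its lowest located minimum at ωB97M-V/def2-TZVP//B3LYP-D3(BJ)/def2-SVP in the gas phase goes with the more positive charge on C7 at the transition state, in the other three with the more negative: the two do not go one way together.

Now the reaction energies. Each shift ends at a product with the double bond in place, for instance `CO/[CH:7]=[CH:5]/[Cl:1]` for the methoxy member. Taking the groups attached through carbon, the calculation gives a reaction energy for the 4-bromophenyl member of -60.0 kcal/mol in electronic energy between the separate, relaxed molecules of the two sides at ωB97M-V/def2-TZVP//B3LYP-D3(BJ)/def2-SVP in the gas phase. Beside it stands a reaction energy for the methyl member of -58.5 kcal/mol in electronic energy between the separate, relaxed molecules of the two sides at ωB97M-V/def2-TZVP//B3LYP-D3(BJ)/def2-SVP in the gas phase. Then comes a reaction energy for the trifluoromethyl member of -57.5 kcal/mol in electronic energy between the separate, relaxed molecules of the two sides at ωB97M-V/def2-TZVP//B3LYP-D3(BJ)/def2-SVP in the gas phase. With fluorine bonded straight to C7, the shift has a reaction energy for the fluoro member of -54.9 kcal/mol in electronic energy between the separate, relaxed molecules of the two sides at ωB97M-V/def2-TZVP//B3LYP-D3(BJ)/def2-SVP in the gas phase. With oxygen in that place, the shift has a reaction energy for the methoxy member of -60.7 kcal/mol in electronic energy between the separate, relaxed molecules of the two sides at ωB97M-V/def2-TZVP//B3LYP-D3(BJ)/def2-SVP in the gas phase. Does the reaction energy go along with the barrier here?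

Among the five members, in six of the seven pairs that differ in both, the lower barrier in electronic energy above the reactant at its lowest located minimum at ωB97M-V/def2-TZVP//B3LYP-D3(BJ)/def2-SVP in the gas phase goes with the lower reaction energy between the separate, relaxed molecules of the two sides, in the other one with the higher; in two further pairs the barrier differs though the reaction energy does not.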